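In `FC(F)(F)[C:4]([CH:3]=[CH2:7])=[CH2:5].C/[N:6]=[CH:2]/C1CC1>>C[N:6]1[CH2:5][C:4](C(F)(F)F)=[CH:3][CH2:7][C@@H:2]1C1CC1` the diene `[CH2:7]=[CH:3][C:4](=[CH2:5])C(F)(F)F` carries a trifluoromethyl group on C4, and the imine `C/[N:6]=[CH:2]/C1CC1` carries a cyclopropyl group on C2 and a methyl group on N6. The bromo member, `Br[C:4]([CH:3]=[CH2:7])=[CH2:5].C/[N:6]=[CH:2]/C1CC1>>C[N:6]1[CH2:5][C:4](Br)=[CH:3][CH2:7][C@H:2]1C1CC1`, has the diene `[CH2:7]=[CH:3][C:4](=[CH2:5])Br` with bromine on C4 and the same imine. Two bonds form, C7-C2 and C5-N6, and a ring of six atoms closes. C4 gains neither of them, yet it stands next to C5, one end of the new bond to N6. C3-C4 rises to a double bond in the same step, while C4-C5, C3-C7 and C2-N6 drop to single bonds.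

The forecaster reasoned that the diene would donate electron density into the imine. It reasoned that bromine would pull electrons but give some back to the diene. The forecaster expected the trifluoromethyl group to withdraw with no return donation and to drain density from C5. It also expected a penalty from the size of that group beside C5. The forecaster concluded that the bromo member would have the lower barrier, and it guessed a clear gap between the two.

Unless something else is named, barriers are counted from the separated molecules and given in electronic energy, in the gas phase, at ωB97M-V/def2-TZVP//B3LYP-D3(BJ)/def2-SVP. The members are compared by their endo transition states, and the exo ones are left out. The blind forecast that the bromo member would have the lower barrier does not hold: the barrier in electronic energy above the separated molecules at ωB97M-V/def2-TZVP//B3LYP-D3(BJ)/def2-SVP in the gas phase for the bromo member, 26.7 kcal/mol, is higher than that for the trifluoromethyl member, 21.1 kcal/mol. As to the size of the gap, the blind forecast of 2.0 kcal/mol for the gap by which the bromo member would lie below the other, both barriers taken in electronic energy above the separated molecules at ωB97M-V/def2-TZVP//B3LYP-D3(BJ)/def2-SVP in the gas phase, came out 7.6 kcal/mol too large. In the calculation, the barrier in electronic energy above the separated molecules at ωB97M-V/def2-TZVP//B3LYP-D3(BJ)/def2-SVP in the gas phase of the trifluoromethyl member lies 5.6 kcal/mol below that of the bromo member.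

The transition states come next. By bond order is meant the Wiberg bond order in the IAO basis, by charge the IAO charge, at B3LYP-D3(BJ)/def2-SVP. The substituent stands next to C5. The bond to ask about now is C5-N6. Here the two members are about the same in the share of its change in bond order that C5-N6 has made and the charge on C5, all at the transition state. The remaining new bond joins C7 to C2. At that bond, the share of its change in bond order that C7-C2 has made at the transition state of the trifluoromethyl member, 12%, is smaller than that at the transition state of the bromo member, 23%. Within each member the two new bonds can be set against each other. At the transition state of the bromo member, C5-N6 is further along than C7-C2, and C5-N6 is further along than C7-C2 at the transition state of the trifluoromethyl member.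

Charges on the reacting atoms supply a further contrast. On the imine nitrogen, the charge on N6 at the transition state of the bromo member, -0.18 e, is more negative than that at the transition state of the trifluoromethyl member, -0.13 e. On the diene terminus bonding to C2, the charge on C7 at the transition state of the bromo member, -0.37 e, is more positive than that at the transition state of the trifluoromethyl member, -0.40 e. The imine carbon itself shows 0.04 e on C2 at the transition state of the bromo member, beside 0.06 e on C2 at the transition state of the trifluoromethyl member. At the product end of the path, the reaction energy in electronic energy between the separate, relaxed molecules of the two sides at ωB97M-V/def2-TZVP//B3LYP-D3(BJ)/def2-SVP in the gas phase for the bromo member, -34.0 kcal/mol, is higher than that for the trifluoromethyl member, -36.1 kcal/mol. The barrier in electronic energy above the separated molecules at B3LYP-D3(BJ)/def2-SVP in the gas phase for the bromo member, 20.3 kcal/mol, is higher than that for the trifluoromethyl member, 14.5 kcal/mol.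

Does the share of change in C7-C2 go along with the barrier in this pair?

In this pair the lower barrier in electronic energy above the separated molecules at ωB97M-V/def2-TZVP//B3LYP-D3(BJ)/def2-SVP in the gas phase goes with the smaller share of its change in bond order that C7-C2 has made at the transition state.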